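Each molecule has one substituted end and one bare end. The diene `CS(=O)(=O)/[CH:5]=[CH:9]/[CH:2]=[CH2:6]` has a methylsulfonyl group on C5, one of its two terminal carbons. Along the chain stand C9 and C2, each with one hydrogen, and the other terminus, C6, is a bare methylene end. The alkene `N#C[C:1](C#N)=[CH2:4]` has two cyano groups on C1, and its other carbon, C4, is a bare methylene end.

Which end of the diene meets which end of the alkene? Two pairings exist, and each makes two new bonds and closes a six-membered ring. On the ortho path, `CS(=O)(=O)/[CH:5]=[CH:9]/[CH:2]=[CH2:6].N#C[C:1](C#N)=[CH2:4]>>CS(=O)(=O)[C@H:5]1[CH:9]=[CH:2][CH2:6][CH2:4][C:1]1(C#N)C#N`, C6-C4 and C5-C1 form, and the carbon with the sulfonyl group ends up bonded directly to the carbon with the two cyano groups. On the meta path, `CS(=O)(=O)/[CH:5]=[CH:9]/[CH:2]=[CH2:6].N#C[C:1](C#N)=[CH2:4]>>CS(=O)(=O)[C@@H:5]1[CH:9]=[CH:2][CH2:6][C:1](C#N)(C#N)[CH2:4]1`, C6-C1 and C5-C4 form, and the methylene carbon C4 stands between those two substituted carbons. In the drawn products of both paths, C2-C9 rises to a double bond, and C6-C2, C9-C5 and C4-C1 drop to a single bond.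

What might the structures alone lead one to expect of this choice? The forecaster reasoned that the less electron-poor diene would give electrons to the alkene. The forecaster argued that the two cyano groups would concentrate the accepting orbital on C4. The forecaster reasoned that the sulfonyl group would shift the donating orbital toward C6. The forecaster expected that C6 would meet C4 with the largest lobes matched, and that the ortho path would have the lower barrier.

The level is ωB97M-V/def2-TZVP//B3LYP-D3(BJ)/def2-SVP in the gas phase, the energies are given in electronic energy and a barrier is counted from the separated molecules, unless something else is named. The blind forecast that the ortho path would have the lower barrier does not hold: the barrier in electronic energy above the separated molecules at ωB97M-V/def2-TZVP//B3LYP-D3(BJ)/def2-SVP in the gas phase on the ortho path, 16.0 kcal/mol, and that on the meta path, 15.0 kcal/mol, are about the same.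

The bond orders are of Wiberg's kind, in the IAO basis and the charges are IAO charges, at B3LYP-D3(BJ)/def2-SVP. At each transition state the reacting atoms form a ring of six atoms, with C5, C9, C2 and C6 from the diene and C1 and C4 from the alkene. How far has each new bond come on the ortho path? The optimised structure has C6-C4 at 1.95 Å and C5-C1 at 2.79 Å at the ortho transition state. At the ortho transition state, C6-C4 is further along than C5-C1.

The meta path poses the question again for its own pair of bonds. There the calculation finds C6-C1 at 2.57 Å and C5-C4 at 2.02 Å at the meta transition state, and at the meta transition state, C6-C1 is less advanced than C5-C4. As for the place of the saddle point along each path, the transition state is early in both paths.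

Where does that leave the two barriers when set side by side? The barrier in electronic energy above the separated molecules at ωB97M-V/def2-TZVP//B3LYP-D3(BJ)/def2-SVP in the gas phase of the meta path and that of the ortho path lie 0.9 kcal/mol apart, which counts as about the same. The meta path and the ortho path lie too close to name a winner.

Do the two saddle points differ in how charge is spread over the reacting carbons? At the bare terminus of the diene, the charge on C6 at the meta transition state, -0.21 e, is more positive than that at the ortho transition state, -0.24 e. At the terminus with the sulfonyl group, the charge on C5 at the ortho transition state, -0.33 e, and that at the meta transition state, -0.34 e, are about the same. On the alkene, the ortho structure has C4 with a charge of -0.21 e at the ortho transition state and C1 with a charge of -0.11 e. The meta structure has C4 with a charge of -0.21 e at the meta transition state and C1 with a charge of -0.10 e.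

What do the two products come to, measured against the starting molecules? The reaction energy in electronic energy between the separate, relaxed molecules of the two sides at ωB97M-V/def2-TZVP//B3LYP-D3(BJ)/def2-SVP in the gas phase on the ortho path, -43.8 kcal/mol, is higher than that on the meta path, -46.2 kcal/mol. The geometry calculations have barriers of their own: the barrier in electronic energy above the separated molecules at B3LYP-D3(BJ)/def2-SVP in the gas phase on the ortho path, 6.6 kcal/mol, and that on the meta path, 6.6 kcal/mol, are about the same.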